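`Cl/[C:4]([CH3:9])=[CH:8]/[CH:3]=[CH:1]\C=C\c1ccccc1`

In the reactant, C4 carries the chlorine and the methyl carbon C9, and it is double-bonded to C8. A single bond joins C8 to C3, C3 is double-bonded to C1, and C1 bears a styryl group that ends in a phenyl ring. As drawn, the reaction runs `Cl/[C:4]([CH3:9])=[CH:8]/[CH:3]=[CH:1]\C=C\c1ccccc1>>Cl[C:4](=[CH2:9])/[CH:8]=[CH:3]\[CH2:1]/C=C/c1ccccc1`. As drawn, from left to right, this step is a [1,5]-sigmatropic hydrogen shift. Read from the two structures, H9-C9 breaks and H9-C1 forms, C9-C4 and C8-C3 rise to double bonds, and C4-C8 and C3-C1 drop to single bonds.

The forecaster reasoned that the conjugated system of the reactant ran unbroken from C4 into the phenyl ring. It reasoned that the saturated C1 of the product would cut that conjugation between two halves. It also argued that an internal double bond would be traded for a terminal one. Both changes should cost energy, so the product was expected to lie uphill of the reactant. The forecaster pictured the hydrogen passing through a cyclic transition structure, with one carbon-hydrogen bond breaking as the other formed. It reasoned that the extended conjugation should ease the barrier somewhat, and that the uphill reaction should push it up again.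

The level is ωB97M-V/def2-TZVP//B3LYP-D3(BJ)/def2-SVP in the gas phase and the energies are given in electronic energy, unless something else is named; a barrier is counted from the reactant at its lowest located minimum. The climb to the saddle point comes out as a 44.6 kcal/mol barrier in electronic energy above the reactant at its lowest located minimum at ωB97M-V/def2-TZVP//B3LYP-D3(BJ)/def2-SVP in the gas phase. The blind forecast of 34.0 kcal/mol for the barrier in electronic energy above the reactant at its lowest located minimum at ωB97M-V/def2-TZVP//B3LYP-D3(BJ)/def2-SVP in the gas phase lies 10.6 kcal/mol under the calculated value.

The bare electronic energy is the first of several kinds of energy. Zero-point energy brings a 41.4 kcal/mol barrier in electronic energy with zero-point energy above the reactant at its lowest located minimum at ωB97M-V/def2-TZVP//B3LYP-D3(BJ)/def2-SVP in the gas phase. Thermal terms then give a 40.7 kcal/mol barrier in enthalpy above the reactant at its lowest located minimum at ωB97M-V/def2-TZVP//B3LYP-D3(BJ)/def2-SVP in the gas phase. With entropy included, the calculation has a 42.5 kcal/mol barrier in free energy (harmonic, 1 atm) above the reactant at its lowest located minimum at ωB97M-V/def2-TZVP//B3LYP-D3(BJ)/def2-SVP in the gas phase. The other standard state yields a 42.5 kcal/mol barrier in free energy (harmonic, 1 M) above the reactant at its lowest located minimum at ωB97M-V/def2-TZVP//B3LYP-D3(BJ)/def2-SVP in the gas phase.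

The treatment of low modes after Grimme gives each vibration an entropy between that of a harmonic oscillator and that of a free rotor, closer to the rotor the softer the vibration, while zero-point energy and enthalpy stay harmonic. This treatment produces a 42.3 kcal/mol barrier in free energy (low modes after Grimme, 1 atm) above the reactant at its lowest located minimum at ωB97M-V/def2-TZVP//B3LYP-D3(BJ)/def2-SVP in the gas phase. Its counterpart for the other standard state is a 42.3 kcal/mol barrier in free energy (low modes after Grimme, 1 M) above the reactant at its lowest located minimum at ωB97M-V/def2-TZVP//B3LYP-D3(BJ)/def2-SVP in the gas phase.

The zero of the count can also move. The minimum at the reactant end of the path is a starting point of its own, and from there the climb is a 39.6 kcal/mol barrier in electronic energy above the minimum at the reactant end of the path at ωB97M-V/def2-TZVP//B3LYP-D3(BJ)/def2-SVP in the gas phase.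

The step leads to the product. It has a 3.3 kcal/mol reaction energy in electronic energy between the minima at the two ends of the path at ωB97M-V/def2-TZVP//B3LYP-D3(BJ)/def2-SVP in the gas phase. It also has a 6.6 kcal/mol reaction energy in electronic energy between the minima at the two ends of the path at B3LYP-D3(BJ)/def2-SVP in the gas phase. It further has an 8.3 kcal/mol reaction energy in electronic energy between the separate, relaxed molecules of the two sides at ωB97M-V/def2-TZVP//B3LYP-D3(BJ)/def2-SVP in the gas phase. The blind forecast of 7.0 kcal/mol for the reaction energy in electronic energy between the separate, relaxed molecules of the two sides at ωB97M-V/def2-TZVP//B3LYP-D3(BJ)/def2-SVP in the gas phase lies 1.3 kcal/mol under the calculated value and counts as a hit.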